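`C=[C:4](C)[N:1](C)/[CH:7]=[N:2]/N`

C4-N2 is the bond to be made and N1-C4 the bond to be broken in `C=[C:4](C)[N:1](C)/[CH:7]=[N:2]/N>>C=[C:4](C)[N:2](N)/[CH:7]=[N:1]/C`. What changes in this step is this: a carbon-nitrogen bond forms, a carbon-nitrogen bond breaks, a carbon-nitrogen single bond becomes a double bond and a carbon-nitrogen double bond becomes a single bond; the class of this step holds steps that start from one molecule, taken from two public data sets and computed anew, that share one pattern of such changes with it. Of a structure only the changing bonds, and which of them have an atom in common, decide on membership; 9 non-hydrogen atoms is the largest member's size.

What is the reactant? It is an open chain built around N1, which bears a methyl group, C4 and C7. C4 carries a methyl group and a double bond to a methylene end. C7 carries one hydrogen and a double bond to N2, and N2 carries an amino group.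

Which atom receives C4? N1 and N2 both stand on C7, and N2 is the atom that bonds to C4 as N1-C4 breaks. At the saddle point the reacting atoms C4, N1, C7 and N2 form a ring of four atoms.

What becomes of the two bonds at C7? N1-C7 rises to a double bond, and C7-N2 drops to a single bond.

What is new in the product? N2 now bears C4, C7 and its amino group, and a double bond joins C7 to N1, which now bears its methyl group and C7 alone.

Barriers from the minimum at the reactant end of the path, in electronic energy, in the gas phase, on geometries optimised at B3LYP-D3(BJ)/def2-SVP.

This step's barrier is 58.4 kcal/mol at B3LYP-D3(BJ)/def2-SVP and 56.7 kcal/mol at ωB97M-V/def2-TZVP: it moves by -1.7 kcal/mol. The class's own record, 83 steps computed alike: a median move of -0.6 kcal/mol, eight of ten from -2.2 kcal/mol to +4.5 kcal/mol: this step lies inside that span. A median move of -0.6 kcal/mol is less than the scatter around it: the allowance counts for more than the median; for a next step of this class computed alike, add the class's median to its barrier at B3LYP-D3(BJ)/def2-SVP and allow 5.1 kcal/mol either way for the barrier at ωB97M-V/def2-TZVP: in the class itself that held for eight of ten or more of the steps. This step's own two misses: 1.7 kcal/mol with nothing added, 1.1 kcal/mol with the median added (57.8 kcal/mol against 56.7 kcal/mol); the second is within the allowance. This step belongs to the 83 steps counted.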